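The question set: trace the step `C[N-:1][N+:6]#[C:5]c1ccc(F)cc1.FC(F)(F)[C:7]#[N:3]>>C[n:1]1[n:6][c:5](-c2ccc(F)cc2)[n:3][c:7]1C(F)(F)F` along its path, from the reactant end to the product end, and say where the transition state lies and how high it stands.

At the reactant end stand two separate molecules, `C[N-:1][N+:6]#[C:5]c1ccc(F)cc1` and `FC(F)(F)[C:7]#[N:3]`. In the molecule with the fluorophenyl ring, N1, N6 and C5 make a chain of three atoms. N1 carries the methyl group and the formal negative charge, N6 carries the formal positive charge, and C5 carries the fluorophenyl ring. N6 and C5 are joined by a triple bond. In the other molecule, C7 and N3 are joined by a triple bond, and C7 carries the trifluoromethyl group.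

As drawn, from left to right, this step is a 1,3-dipolar cycloaddition of a nitrile imine to a cyano group.

The two ends of the chain are N1 and C5, and the two atoms of the cyano group are C7 and N3. As drawn, two bonds form: C5-N3 and N1-C7. No bond breaks as drawn. The product contains a five-membered ring. That ring runs through N1, N6, C5, N3 and C7, and the methyl group, the fluorophenyl ring and the trifluoromethyl group remain on N1, C5 and C7. The two formal charges of the reactant end are gone in the drawing of the product. C5-N6 and N3-C7, each a triple bond at the reactant end, both stand inside the new ring.

What remains open is the energy along the way and the position of the transition state. Unless something else is named, barriers are counted from the complex of the two partners and given in electronic energy, in the gas phase, at B3LYP-D3(BJ)/def2-SVP. The bond orders are of Wiberg's kind, in the IAO basis.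

Where does the transition state lie? The transition state is reached at 29% of the stretch of the path in which the bonds change. How high does it stand? The calculation finds a barrier that comes to 4.0 kcal/mol in electronic energy above the complex of the two partners at B3LYP-D3(BJ)/def2-SVP in the gas phase. Beside it stands a barrier that comes to 4.9 kcal/mol in electronic energy above the complex of the two partners at ωB97M-V/def2-TZVP//B3LYP-D3(BJ)/def2-SVP in the gas phase. How far have the two forming bonds come at that point? At the transition state the two forming bonds stand, on average, at 15% of their change in bond order; under 40% counts as early and over 60% as late, so it is early; the per cent of the stretch measures something else, the place on the way. The path has a single stage.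

Turn now to the atoms C5 and N3, and to N1 and C7: the point at 51% of the stretch of the path in which the bonds change has an electronic energy at B3LYP-D3(BJ)/def2-SVP in the gas phase of 1.0 kcal/mol below the complex of the two partners, with 2.13 Å for C5-N3 (bond order 0.43), 1.89 Å for N1-C7 (0.53). The same atom pairs, C5 with N3 and N1 with C7, are the ones to read again: in the calculation, the point at 97% of that stretch has an energy of -63.2 kcal/mol, with 1.48 Å for C5-N3 (bond order 1.19), 1.40 Å for N1-C7 (1.20).

The path goes on beyond the point at 97% of that stretch: the energy there is still 23.1 kcal/mol above the minimum at the product end of the path. For the whole step the calculation gives a reaction energy of -86.3 kcal/mol in electronic energy between the minima at the two ends of the path at B3LYP-D3(BJ)/def2-SVP in the gas phase.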